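How high is the barrier when this amine borane passes two hydrogens to carbon dioxide, and what does the top of the climb look like?

Let us begin with what the forecaster could see, and what it could not. It had the structures, the bonds that change, the level, the medium and the question; it had no number of the calculation. You can stand in the same place. Here is the step as drawn: `CCC[N@H+:8](C)[BH3-:9].O=[C:7]=[O:3]>>CCC[N:8](C)[BH2:9].O=[CH:7][OH:3]`. As drawn, from left to right, this step is a transfer of two hydrogens from an amine borane to carbon dioxide. Partner A is `[BH3-:9][N@@H+:8](C)CCC`, which bears H9, N8, H8 and B9, and partner B is `O=[C:7]=[O:3]`, which bears O3 and C7.

Read the drawing atom by atom. In partner A, N8 carries a methyl group, a propyl group, H8 and B9, and B9 carries H9 and two further hydrogens. In partner B, C7 stands between two oxygens, one of them O3, with a double bond to each. H8-N8 and B9-H9 break, H8-O3 and H9-C7 form, and C7-O3 drops to a single bond. On the right of the arrow, the former H9 sits on C7 and the former H8 sits on O3.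

Now the forecaster's thinking. The forecaster reasoned that H9 would leave B9 as a hydride and attack C7, and that H8 would leave N8 as a proton and land on O3. It judged the hydride attack to be the hard component, since carbon dioxide should be a weak hydride acceptor. It reasoned that the bending of carbon dioxide would add to the barrier, and that breaking the boron-hydrogen bond against a poor acceptor would add to it as well. It expected loss of entropy in a tight cyclic arrangement to add further. For the geometry it expected B9-H9 to be stretched beyond its resting length. It expected H8-O3 to be still long and only partly formed. Overall it expected a central transition state. The forecaster guessed a figure for the barrier and for each of those two lengths.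

Let us turn to the calculation, and take the energies before the geometry. Unless the sentence names something else, read every energy as free energy (harmonic, 1 atm) at ωB97M-V/def2-TZVP on geometries from B3LYP-D3(BJ)/def2-SVP in the gas phase and every barrier as measured from the complex of the two partners.

Begin with the orbitals of the two partners. The gap from the HOMO of partner A to the LUMO of partner B at B3LYP-D3(BJ)/def2-SVP, 8.1 eV, is smaller than the gap from the HOMO of partner B to the LUMO of partner A at B3LYP-D3(BJ)/def2-SVP, 10.8 eV.

The price of reaching the saddle point comes next. The electronic distortion energy of partner A at B3LYP-D3(BJ)/def2-SVP in the gas phase, 47.7 kcal/mol, is larger than that of partner B, 41.9 kcal/mol. The calculation sets beside it an electronic interaction energy of -72.7 kcal/mol between the two distorted partners at the transition state at B3LYP-D3(BJ)/def2-SVP in the gas phase.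

Now the free energy, counted from the complex of the two partners. Level after level on the same structures (the saddle point and the minima on both sides, from B3LYP-D3(BJ)/def2-SVP), the barrier in free energy (harmonic, 1 atm) above the complex of the two partners in the gas phase reads 23.5 kcal/mol at B3LYP-D3(BJ)/def2-SVP, 25.7 kcal/mol at B3LYP-D3(BJ)/def2-TZVP, 23.6 kcal/mol at PBE0-D3(BJ)/def2-TZVP, 26.1 kcal/mol at ωB97X-D/def2-SVP and 29.1 kcal/mol at ωB97M-V/def2-TZVP. The blind forecast of 29.0 kcal/mol for the barrier in free energy (harmonic, 1 atm) above the complex of the two partners at ωB97M-V/def2-TZVP//B3LYP-D3(BJ)/def2-SVP in the gas phase lies 0.1 kcal/mol under the calculated value and counts as a hit. Across the whole step the calculation arrives at a reaction energy that comes to 5.5 kcal/mol between the minima at the two ends of the path, in free energy (harmonic, 1 atm) at ωB97M-V/def2-TZVP//B3LYP-D3(BJ)/def2-SVP in the gas phase.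

What about the geometry of the saddle point? Start at boron, where the optimised structures have B9-H9 at 1.23 Å at the reactant end of the path and then B9-H9 at 1.55 Å at the transition state. The forecast of 1.40 Å for B9-H9 is 0.15 Å shorter than the calculated value.

Go across to the oxygen side, and take the two ends in turn: the path offers H8-O3 at 0.98 Å at the product end of the path and H8-O3 at 1.23 Å at the transition state. The forecast of 1.55 Å for H8-O3 is 0.32 Å longer than the calculated value.

The remaining two bonds stand at H9-C7 at 1.23 Å and H8-N8 at 1.26 Å.

Lengths alone leave one question open: how far has each bond come? The charges are IAO charges and the bond orders are of Wiberg's kind, in the IAO basis, at B3LYP-D3(BJ)/def2-SVP.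

Look at the atoms that give up and take H9. At boron the calculation has -0.36 e on B9 at the reactant end of the path and then -0.07 e on B9 at the transition state. At carbon the pair is 0.70 e on C7 at the reactant end of the path and 0.50 e on C7 at the transition state.

Take the bonds around H9. B9-H9 has covered 69% of the way to its product bond order, and H9-C7 has covered 69% of the way to its product bond order.

Then take the bonds around H8. H8-N8 has covered 48% of the way to its product bond order, and H8-O3 has covered 50% of the way to its product bond order.

Now the path as a whole. Along the path the bonds change in one stage. The four forming and breaking bonds have made 59% of their change in bond order on average at the transition state. The blind forecast that the transition state would be central holds: this is a central transition state.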